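How high is the barrier for this azide and this alkyne, and what is it counted from?

That takes a few steps, so let us begin with the drawing: `COC(=O)[N:8]=[N+:5]=[N-:6].Fc1cccc([C:2]#[CH:9])c1>>COC(=O)[n:8]1[n:5][n:6][cH:9][c:2]1-c1cccc(F)c1`. N8 carries the methoxycarbonyl group, and N6 is the far end of the azide chain. C2 carries the fluorophenyl ring, and C9 carries a hydrogen. The bonds N8-C2 and N6-C9 form. The product holds a five-membered ring with the ester group and the aryl ring on neighbouring atoms.

The step drawn here, read from left to right, is a 1,3-dipolar cycloaddition of an azide to an alkyne.

From these structures the forecaster reasoned that the aryl ring beside the ester group would push the barrier up. It expected the ester group to lose its conjugation with the azide as N8 pyramidalizes, and that loss should push the barrier up further. The forecaster expected a strongly exothermic step because a triple bond and the azide chain would give way to a ring with two new sigma bonds. It thought that conjugation between the aryl ring and the new ring would add some stabilization.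

Now for the numbers: energies are given in electronic energy at ωB97M-V/def2-TZVP//B3LYP-D3(BJ)/def2-SVP in the gas phase and a barrier is counted from the separated molecules, unless something else is named. The saddle point carries a 20.9 kcal/mol barrier in electronic energy above the separated molecules at ωB97M-V/def2-TZVP//B3LYP-D3(BJ)/def2-SVP in the gas phase. The blind forecast of 26.0 kcal/mol for the barrier in electronic energy above the separated molecules at ωB97M-V/def2-TZVP//B3LYP-D3(BJ)/def2-SVP in the gas phase proved 5.1 kcal/mol too high.

Next, the kind of energy. Zero-point energy brings a 21.2 kcal/mol barrier in electronic energy with zero-point energy above the separated molecules at ωB97M-V/def2-TZVP//B3LYP-D3(BJ)/def2-SVP in the gas phase. Enthalpy comes with a 21.1 kcal/mol barrier in enthalpy above the separated molecules at ωB97M-V/def2-TZVP//B3LYP-D3(BJ)/def2-SVP in the gas phase. Free energy brings a 32.4 kcal/mol barrier in free energy (harmonic, 1 atm) above the separated molecules at ωB97M-V/def2-TZVP//B3LYP-D3(BJ)/def2-SVP in the gas phase. The Grimme treatment of the low modes gives a 34.5 kcal/mol barrier in free energy (low modes after Grimme, 1 atm) above the separated molecules at ωB97M-V/def2-TZVP//B3LYP-D3(BJ)/def2-SVP in the gas phase.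

A standard state is the reference concentration to which a free energy refers, given as a pressure for a gas and as a molarity for dissolved molecules.

The harmonic treatment at the molar state has a 30.5 kcal/mol barrier in free energy (harmonic, 1 M) above the separated molecules at ωB97M-V/def2-TZVP//B3LYP-D3(BJ)/def2-SVP in the gas phase. The Grimme treatment at the molar state has a 32.6 kcal/mol barrier in free energy (low modes after Grimme, 1 M) above the separated molecules at ωB97M-V/def2-TZVP//B3LYP-D3(BJ)/def2-SVP in the gas phase.

Now the starting point of the count. The two partners also form a complex, the minimum at the reactant end of the path. The saddle point then shows a 26.8 kcal/mol barrier in electronic energy above the complex of the two partners at ωB97M-V/def2-TZVP//B3LYP-D3(BJ)/def2-SVP in the gas phase. In free energy the same start has a 27.0 kcal/mol barrier in free energy (low modes after Grimme, 1 M) above the complex of the two partners at ωB97M-V/def2-TZVP//B3LYP-D3(BJ)/def2-SVP in the gas phase. Counted from the complex of the two partners the barrier in electronic energy at B3LYP-D3(BJ)/def2-SVP in the gas phase is 8.3 kcal/mol higher than counted from the separated molecules. The depth of the complex is no sharp number here: in a double-zeta basis close partners borrow each other's basis functions, and that lowers both the complex and the transition state by a few kcal/mol against the separated molecules.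

Now to where the step leads. This step has a reaction energy of -63.1 kcal/mol in electronic energy between the separate, relaxed molecules of the two sides at ωB97M-V/def2-TZVP//B3LYP-D3(BJ)/def2-SVP in the gas phase. The blind forecast of -60.0 kcal/mol for the reaction energy in electronic energy between the separate, relaxed molecules of the two sides at ωB97M-V/def2-TZVP//B3LYP-D3(BJ)/def2-SVP in the gas phase proved 3.1 kcal/mol too high. Its path has a reaction energy of -56.1 kcal/mol in electronic energy between the minima at the two ends of the path at ωB97M-V/def2-TZVP//B3LYP-D3(BJ)/def2-SVP in the gas phase. That path also shows a reaction energy of -54.7 kcal/mol in electronic energy between the minima at the two ends of the path at B3LYP-D3(BJ)/def2-SVP in the gas phase.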